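Here is today's case, and I want you to start by reading the drawing with me: `CS(=O)(=O)[N:8]=[N+:4]=[N-:2].C/[CH:5]=[CH:9]/[N+](=O)[O-]>>CS(=O)(=O)[N:8]1[N:4]=[N:2][C@@H:5](C)[C@@H:9]1[N+](=O)[O-]`. What sits on the reacting atoms? N8, at one end of the azide chain, carries the methylsulfonyl group. N4, in the middle of that chain, carries the formal positive charge, and N2, at the far end, carries the formal negative charge and no substituent. Now look at the alkene. C9 bears the nitro group and C5 bears a methyl group.

Which bonds must change? N8-C9 and N2-C5 are the new bonds. C9-C5 drops to a single bond, and N8-N4 drops to a single bond. In the product, `C[C@@H]1N=NN(S(C)(=O)=O)[C@H]1[N+](=O)[O-]`, the nitrogen with the sulfonyl group is bonded to the carbon with the nitro group, and the terminal nitrogen is bonded to the carbon with the methyl group. That product is a ring of five atoms.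

The step drawn here, read from left to right, is a 1,3-dipolar cycloaddition of an azide to an alkene.

So what is open? How high is the climb to the saddle point? Does one number describe it, or does the number move with the method and the medium?

Before any number, fix your terms: here the level is ωB97M-V/def2-TZVP//B3LYP-D3(BJ)/def2-SVP in the gas phase, energies are told in electronic energy and a barrier is measured from the separated molecules, save where something else is named. The calculation gives a 21.0 kcal/mol barrier in electronic energy above the separated molecules at ωB97M-V/def2-TZVP//B3LYP-D3(BJ)/def2-SVP in the gas phase.

Now hold the structures still and change the method. With the saddle point and the minima on both sides kept as optimised at B3LYP-D3(BJ)/def2-SVP, the barrier in electronic energy above the separated molecules in the gas phase comes to 12.5 kcal/mol at B3LYP-D3(BJ)/def2-SVP, 19.1 kcal/mol at B3LYP-D3(BJ)/def2-TZVP, 17.9 kcal/mol at M06-2X/6-311+G(d,p), 18.1 kcal/mol at PBE0-D3(BJ)/def2-TZVP and 21.0 kcal/mol at ωB97M-V/def2-TZVP.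

What does each switch do, measured against the method that built the geometry? Begin with the same functional. In electronic energy in the gas phase, the change from B3LYP-D3(BJ)/def2-SVP to B3LYP-D3(BJ)/def2-TZVP//B3LYP-D3(BJ)/def2-SVP raises the barrier, counted from the separated molecules, by 6.6 kcal/mol. Now take a different method. In electronic energy in the gas phase, the change from B3LYP-D3(BJ)/def2-SVP to M06-2X/6-311+G(d,p)//B3LYP-D3(BJ)/def2-SVP raises the barrier, counted from the separated molecules, by 5.4 kcal/mol. And a third one? In electronic energy in the gas phase, the change from B3LYP-D3(BJ)/def2-SVP to PBE0-D3(BJ)/def2-TZVP//B3LYP-D3(BJ)/def2-SVP raises the barrier, counted from the separated molecules, by 5.6 kcal/mol.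

What happens when you surround the molecules with a continuum? Take the first solvent, under each of its two models. The barrier, counted from the separated molecules, rises by 4.5 kcal/mol on the way from the gas phase into a conductor-like polarizable continuum model of acetonitrile, at B3LYP-D3(BJ)/def2-SVP, in electronic energy. Here is its second model. The barrier, counted from the separated molecules, rises by 3.2 kcal/mol on the way from the gas phase into the SMD (solvation model based on density) continuum model of acetonitrile, at B3LYP-D3(BJ)/def2-SVP, in electronic energy. Now turn to the other solvent, again under two models. The barrier, counted from the separated molecules, rises by 2.4 kcal/mol on the way from the gas phase into a conductor-like polarizable continuum model of toluene, at B3LYP-D3(BJ)/def2-SVP, in electronic energy. Its second model comes next. The barrier, counted from the separated molecules, rises by 1.5 kcal/mol on the way from the gas phase into the SMD (solvation model based on density) continuum model of toluene, at B3LYP-D3(BJ)/def2-SVP, in electronic energy.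

And where does the step lead, once the ring has closed? The step has a -16.4 kcal/mol reaction energy in electronic energy between the minima at the two ends of the path at B3LYP-D3(BJ)/def2-SVP in the gas phase. The path shows a -23.9 kcal/mol reaction energy in electronic energy between the minima at the two ends of the path at ωB97M-V/def2-TZVP//B3LYP-D3(BJ)/def2-SVP in the gas phase.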